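Read as drawn, `C[C:7](=O)[O:1]/[C:8](C)=[C:5](/F)[C:4](C(F)(F)F)=[O:2]>>C[C:7](=O)[O:2]/[C:4](C(F)(F)F)=[C:5](/F)[C:8](C)=[O:1]` carries a methyl group on C8, a trifluoromethyl group on C4 and a fluorine atom on C5, the carbon between them. As drawn, from left to right, this step is a 1,5-shift of an acyl group between the two oxygens of an enol ester of a 1,3-dicarbonyl compound. In the reactant `C[C:7](=O)[O:1]/[C:8](C)=[C:5](/F)[C:4](=[O:2])C(F)(F)F`, C7 is the carbonyl carbon of an acetyl group: it bears a methyl group and a doubly bonded oxygen atom, and a single bond joins it to O1. O1 is also bonded to C8, and C8 is joined by a double bond to C5. C5 bears no hydrogen; its neighbours are the fluorine atom, C8 and C4. C4 is a ketone carbon, doubly bonded to O2, and its third neighbour is the trifluoromethyl group. The two labelled oxygens stand at the ends of the chain O1, C8, C5, C4, O2, with three carbons between them. O1 is an ester oxygen with two single bonds, and O2 is a carbonyl oxygen with one double bond. Six bonds change in this step. O2-C7 forms, and O1-C7 breaks. C4-C5 rises to a double bond, and C5-C8 drops to a single bond. C8-O1 rises to a double bond, and O2-C4 drops to a single bond. C7 keeps its methyl group and its doubly bonded oxygen atom on both sides of the arrow, and the bond to fluorine stays as it is. In the product `C[C:7](=O)[O:2]/[C:4](=[C:5](/F)[C:8](C)=[O:1])C(F)(F)F`, the acetyl group is new on O2, the carbon bearing the trifluoromethyl group is now the enol carbon, and the carbon bearing the methyl group is now the ketone carbon. Both barriers count from the reactant at its lowest located minimum, at B3LYP-D3(BJ)/def2-SVP in the gas phase, with geometries and harmonic frequencies of that level; in this class one molecule passes through the saddle point. Vibrations keep half a quantum each even at absolute zero: the zero-point energy; its change on the way to the saddle point goes into the barrier. In electronic energy 15.7 kcal/mol, with zero-point energy 14.9 kcal/mol: this reaction's correction comes to -0.8 kcal/mol. In the 213 reactions counted for this class the median correction is -0.5 kcal/mol, four in five from -0.9 kcal/mol to -0.3 kcal/mol. For a further reaction of the class: its electronic barrier less 0.5 kcal/mol, margin 0.4 kcal/mol: enough in at least four of five counted reactions. For this reaction the median correction gives 15.2 kcal/mol, the computed barrier 14.9 kcal/mol: a gap of 0.3 kcal/mol, inside the margin.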